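Five atoms make up the ring in which the bonds change at the saddle point of `N#CC[N:9]=[N+:7]=[N-:5].C/[CH:3]=[CH:2]/[N+](=O)[O-]>>C[C@H:3]1[N:9](CC#N)[N:7]=[N:5][C@@H:2]1[N+](=O)[O-]`: N9, N7 and N5 of the azide, C2 and C3 of the alkene. The step drawn here, read from left to right, is a 1,3-dipolar cycloaddition of an azide to an alkene.

What are the two molecules? The azide `N#CC[N:9]=[N+:7]=[N-:5]` holds a chain of three nitrogens. N9 stands at the inner end of that chain and carries a methylene carbon, and this methylene carbon carries a cyano group. N7 stands in the middle with a formal positive charge, and N5 stands at the free end with a formal negative charge. The alkene `C/[CH:3]=[CH:2]/[N+](=O)[O-]` has its carbon-carbon double bond between C3 and C2, and its two substituents are drawn trans across that bond.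

What sits at the reacting atoms? C3 bears a methyl group and one hydrogen. C2 bears a nitro group and one hydrogen. Each alkene carbon thus holds one substituent, and the two substituents differ. On the azide, the one group stands on N9, with the cyano group a single methylene carbon away from that atom. N7 and N5 carry no group at all.

Which bonds form? Two do: N9-C3 and N5-C2. Each joins one end of the nitrogen chain to one alkene carbon. N9, the end with the methylene carbon, goes to C3, the carbon with the methyl group. N5, the free end, goes to C2, the carbon with the nitro group.

What becomes of the bonds already there? None is drawn as breaking. N9-N7 drops to a single bond. C3-C2 drops to a single bond. N7-N5 is drawn double on both sides of the arrow.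

What does the product look like? In `C[C@@H:3]1[C@@H:2]([N+](=O)[O-])[N:5]=[N:7][N:9]1CC#N` the former azide chain and the former alkene carbons are closed into one ring through the two new bonds. N9 now has three neighbours: the methylene carbon, N7 and C3. C3 and C2 are both stereocentres as drawn. The formal charges of the azide chain are gone, and the nitro group keeps its own.

Energies are electronic, at B3LYP-D3(BJ)/def2-SVP in the gas phase, counted from the complex of the two partners; how far a bond has come means the share made of its change in Wiberg bond order between the path's two ends. The barrier comes to 19.4 kcal/mol, the reaction energy to -18.8 kcal/mol. At the saddle point N9-C3 measures 2.02 Å (bond order 0.40) and N5-C2 measures 2.22 Å (bond order 0.32). At the saddle point the two forming bonds have come 37% of their way on the mean; its class, 434 steps computed alike, has a median of 35%, with eight of ten from 26% to 39%: this step lies inside that span. Of these steps the half with a reaction energy of -21.0 kcal/mol or under has its saddle points at a median of 34%, the other half at 37%: in this class the bonds have come less far at the saddle points of the more downhill steps; this step is of the less downhill half. The 87 classes computed alike, cut in three by their median reaction energies: in the most downhill third (-107.9 kcal/mol to -31.5 kcal/mol) the classes' saddle points lie at a median of 27%, in the middle third at 39%, in the third at the uphill end (-9.5 kcal/mol to +39.7 kcal/mol) at 51%; this step's class, at -21.0 kcal/mol, is of the middle third; for related steps textbooks know this direction, the more downhill the earlier the saddle point, as the Hammond postulate. On a next step of this step's class allow for 9 points to either side of the class's median: eight of ten or more of its steps lie within that; less far the more downhill that next step is.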